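The bonds to be made in `C1CC[CH:1]=[N+:8]([O-:2])C1.FC(F)(F)[C:7]#[N:6]>>FC(F)(F)[C:7]1=[N:6][C@H:1]2CCCC[N:8]2[O:2]1` are C1-N6 and O2-C7. C1 carries one hydrogen and is joined to N8 by a double bond, inside a ring of six atoms. O2 is bonded to N8 and carries the negative formal charge, N8 the positive one. C7 bears the trifluoromethyl group and is joined to N6 by a triple bond. The drawn product holds no formal charges: C1-N8 drops to a single bond, N6-C7 drops to a double bond, and a new ring of five atoms closes through C1, N6, C7, O2 and N8. The step drawn here, read from left to right, is a 1,3-dipolar cycloaddition of a nitrone to a nitrile.

How high is the saddle point of this step? From which starting point is that height counted, and what becomes of it as one kind of energy gives way to the next? Energies are given in electronic energy at ωB97M-V/def2-TZVP//B3LYP-D3(BJ)/def2-SVP in the gas phase, unless something else is named, and a barrier is counted from the separated molecules. The climb to the saddle point comes out as a 1.8 kcal/mol barrier in electronic energy above the separated molecules at ωB97M-V/def2-TZVP//B3LYP-D3(BJ)/def2-SVP in the gas phase. The two partners also form a complex, and this gives the same saddle point a second height, a 10.6 kcal/mol barrier in electronic energy above the complex of the two partners at ωB97M-V/def2-TZVP//B3LYP-D3(BJ)/def2-SVP in the gas phase.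

With the zero-point term included, the saddle point stands at a 3.3 kcal/mol barrier in electronic energy with zero-point energy above the separated molecules at ωB97M-V/def2-TZVP//B3LYP-D3(BJ)/def2-SVP in the gas phase. The next kind of energy brings a 2.8 kcal/mol barrier in enthalpy above the separated molecules at ωB97M-V/def2-TZVP//B3LYP-D3(BJ)/def2-SVP in the gas phase. What does the height become once free energy is the measure? With every vibration harmonic, the calculation arrives at a 15.4 kcal/mol barrier in free energy (harmonic, 1 atm) above the separated molecules at ωB97M-V/def2-TZVP//B3LYP-D3(BJ)/def2-SVP in the gas phase. The low modes can also be handled another way. In the treatment after Grimme, the entropy of each vibration lies between that of a harmonic oscillator and that of a free rotor, the softer the vibration the closer to the rotor, while zero-point energy and enthalpy stay harmonic. Treated that way, the saddle point stands at a 16.3 kcal/mol barrier in free energy (low modes after Grimme, 1 atm) above the separated molecules at ωB97M-V/def2-TZVP//B3LYP-D3(BJ)/def2-SVP in the gas phase.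

And what does the choice of standard state do? On the molar scale, the harmonic treatment yields a 13.5 kcal/mol barrier in free energy (harmonic, 1 M) above the separated molecules at ωB97M-V/def2-TZVP//B3LYP-D3(BJ)/def2-SVP in the gas phase. The treatment of low modes on that scale yields a 14.4 kcal/mol barrier in free energy (low modes after Grimme, 1 M) above the separated molecules at ωB97M-V/def2-TZVP//B3LYP-D3(BJ)/def2-SVP in the gas phase.

Beyond the saddle point lies the fused product `FC(F)(F)C1=N[C@H]2CCCCN2O1`. The geometry method gives a reaction energy in electronic energy between the minima at the two ends of the path at B3LYP-D3(BJ)/def2-SVP in the gas phase that comes to -21.4 kcal/mol. The step has a reaction energy in electronic energy between the minima at the two ends of the path at ωB97M-V/def2-TZVP//B3LYP-D3(BJ)/def2-SVP in the gas phase that comes to -24.7 kcal/mol.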